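Question: for `c1ccc([CH:2]=[N+:6]=[N-:3])cc1.COC(=O)[C:4]#[C:5]C(F)(F)F>>COC(=O)[C:4]1=[C:5](C(F)(F)F)[N:3]=[N:6][C@@H:2]1c1ccccc1`, which bonds change, what does the step build, and how high is its barrier?

Two bonds have to be made, C2-C4 and N3-C5, and no bond has to be broken outright. Two further bonds change as drawn: C2-N6 drops to a single bond, and C4-C5 drops from a triple to a double bond. N3-N6 is drawn as a double bond on both sides. The molecule on the left is a diazo compound: C2 carries a hydrogen and a phenyl group and is double-bonded to N6, which bears a formal positive charge, and the terminal N3 bears a formal negative charge. The other molecule is an alkyne whose C4 carries the methyl ester group and whose C5 carries the trifluoromethyl group. Read off the labels, C2 attaches to the carbon with the ester group, and N3 attaches to the carbon with the trifluoromethyl group. Three atoms of the diazo unit, C2, N6 and N3, and two of the alkyne, C4 and C5, thus close into a product ring of five atoms, running C2, C4, C5, N3, N6. In that ring C2 has four single bonds, to hydrogen, the phenyl group, N6 and C4. The hydrogen on C2 stays on C2, so no hydrogen moves. C4 keeps its ester group and C5 its trifluoromethyl group, now on neighbouring ring atoms. Both formal charges are gone in the product, where no atom is drawn with a charge. All of this belongs to one reaction step, and at its saddle point the reacting atoms form a ring of five atoms.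

Each number in a solvent rests on single points at the gas-phase geometries, in electronic energy at B3LYP-D3(BJ)/def2-SVP, and is set against the gas phase; the barrier is counted from the complex of the two partners; up to 0.5 kcal/mol counts as about the same. For this step the calculation finds a barrier of 11.8 kcal/mol in the gas phase. Acetonitrile lowers the barrier by 1.2 kcal/mol in the conductor-like model and lowers it by 1.0 kcal/mol in SMD. Toluene lowers the barrier by 0.7 kcal/mol in the conductor-like model and lowers it by 0.3 kcal/mol in SMD: the second counts as about the same as in the gas phase. In the conductor-like model the barrier comes out about the same in acetonitrile and in toluene: 0.5 kcal/mol apart. Charges are IAO charges. The labelled atoms are the diazo carbon C2, the two nitrogens N3 and N6 and the alkyne carbons C4 and C5; at them C2-C4 and N3-C5 form, C2-N6 drops to a single bond, C4-C5 drops to a double bond, and N3-N6 stands drawn as a double bond on both sides. At the transition state the labelled atoms bear 0.17 e less charge, signs aside, than at the reactant end of the path. Take 100 steps computed alike whose labelled atoms bear over 0.10 e less charge, signs aside, at the transition state: acetonitrile in the conductor-like model lowers the barrier in 31 of them, leaves it about the same in 36 and raises it in 33; this step is among the 31 with the lower barrier; in SMD acetonitrile lowers this step's barrier.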